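`C[C:2]#[N+:1][O-:5].CC1(C)CC(C)(C)[C:4]1=[S:7]`

Five atoms make the ring in which the bonds change: C2, N1, O5, C4 and S7. Here is the step as drawn: `C[C:2]#[N+:1][O-:5].CC1(C)CC(C)(C)[C:4]1=[S:7]>>CC1(C)CC(C)(C)[C:4]12[O:5][N:1]=[C:2](C)[S:7]2`. As drawn, from left to right, this step is a 1,3-dipolar cycloaddition of a nitrile oxide to a thiocarbonyl group.

Reading the left side first. In `C[C:2]#[N+:1][O-:5]`, C2 bears a methyl group and is triple-bonded to N1; N1 carries the formal plus charge and O5 the formal minus charge. The partner `CC1(C)CC(C)(C)[C:4]1=[S:7]` is built on a four-membered carbon ring, and two of the ring carbons carry two methyl groups each. C4 belongs to that ring and holds S7 by a double bond.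

Two bonds form, C2-S7 and O5-C4, so sulfur ends up on C2 and oxygen on C4. S7-C4 drops to a single bond. C2-N1 is drawn triple on the left and double in `C[C:2]1=[N:1][O:5][C:4]2([S:7]1)C(C)(C)CC2(C)C`. In that product C4 belongs to both rings, the old one and the new one.

The drawing leaves the energy open, so the open points go down as questions. How high does the saddle point stand? From which starting point is that height counted, and how far does the count move with the starting point? With the geometries held fixed, how far does the number move from one level of theory to another?

One convention for all that comes: what follows is electronic energy at ωB97M-V/def2-TZVP on geometries from B3LYP-D3(BJ)/def2-SVP in the gas phase wherever nothing else is named, with each barrier counted from the separated molecules. On that footing the calculation gives the step a barrier in electronic energy above the separated molecules at ωB97M-V/def2-TZVP//B3LYP-D3(BJ)/def2-SVP in the gas phase that comes to 7.2 kcal/mol.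

Separated molecules are one starting point. The two partners also meet in a complex at the reactant end of the path, a minimum of its own. The same saddle point has a barrier in electronic energy above the complex of the two partners at ωB97M-V/def2-TZVP//B3LYP-D3(BJ)/def2-SVP in the gas phase that comes to 13.7 kcal/mol.

How far apart do the two starting points lie at the level that made the geometries? Counted from the complex of the two partners the barrier in electronic energy at B3LYP-D3(BJ)/def2-SVP in the gas phase is 9.2 kcal/mol higher than counted from the separated molecules. The depth of the complex is no sharp number here: in a double-zeta basis close partners borrow each other's basis functions, and that lowers both the complex and the transition state by a few kcal/mol against the separated molecules.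

Next comes the level of theory. Keeping the structures of the saddle point and of the minima on both sides as B3LYP-D3(BJ)/def2-SVP gave them, the barrier in electronic energy above the separated molecules in the gas phase is 2.7 kcal/mol at B3LYP-D3(BJ)/def2-SVP, 2.6 kcal/mol at B3LYP-D3(BJ)/6-31G(d), 9.2 kcal/mol at ωB97X-D/6-311+G(d,p), 7.3 kcal/mol at ωB97X-D/def2-SVP and 7.2 kcal/mol at ωB97M-V/def2-TZVP.

Each shift below is taken against the level of the geometries, one comparison at a time. Going from B3LYP-D3(BJ)/def2-SVP to B3LYP-D3(BJ)/6-31G(d)//B3LYP-D3(BJ)/def2-SVP, in electronic energy in the gas phase, moves the barrier, counted from the separated molecules, by 0.1 kcal/mol, which counts as about the same.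

Now the second functional on the same basis set. Going from B3LYP-D3(BJ)/def2-SVP to ωB97X-D/def2-SVP//B3LYP-D3(BJ)/def2-SVP, in electronic energy in the gas phase, raises the barrier, counted from the separated molecules, by 4.6 kcal/mol.

Then that functional with its other basis set. Going from B3LYP-D3(BJ)/def2-SVP to ωB97X-D/6-311+G(d,p)//B3LYP-D3(BJ)/def2-SVP, in electronic energy in the gas phase, raises the barrier, counted from the separated molecules, by 6.5 kcal/mol.

Where does the step lead? The path ends with a reaction energy in electronic energy between the minima at the two ends of the path at ωB97M-V/def2-TZVP//B3LYP-D3(BJ)/def2-SVP in the gas phase that comes to -39.0 kcal/mol. It also has a reaction energy in electronic energy between the minima at the two ends of the path at B3LYP-D3(BJ)/def2-SVP in the gas phase that comes to -29.7 kcal/mol.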